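`[CH:1]#[N+:3][CH2-:4].c1ccc(CC[C:2]#[CH:6])cc1>>c1ccc(CC[C:2]2=[CH:6][CH2:4][N:3]=[CH:1]2)cc1`

`[CH:1]#[N+:3][CH2-:4].CCOC[C:2]#[CH:6]>>CCOC[C:2]1=[CH:6][CH2:4][N:3]=[CH:1]1`

One class holds both reactions shown: taken from left to right as drawn, either one is a 1,3-dipolar cycloaddition of a nitrile ylide to an alkyne.

The benzyl member and the ethoxy member share one left-hand molecule, the nitrile ylide `[CH:1]#[N+:3][CH2-:4]`, in which C1 is joined to N3 by a triple bond, with a formal positive charge on N3 and a formal negative charge on C4. Its partner in each member is a terminal alkyne with the triple bond C2-C6, and C6 is the end that bears hydrogen. The right-hand side of each member is one neutral molecule with a ring of five atoms, running C1, C2, C6, C4, N3. Two bonds form, the same two in both members: C1-C2 and C4-C6. No bond breaks outright. C2-C6 and C1-N3 are double bonds on the right-hand side, and the formal charges on N3 and C4 are gone. The members differ on the alkyne alone. In the benzyl member, C2 carries a methylene carbon that bears a benzyl group; in the ethoxy member, C2 carries a methylene carbon that bears an ethoxy group. The changed group stands on none of the atoms whose bonds change but on a neighbour of one of them: on both sides of each reaction, that methylene carbon lies between the group and C2.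

The same structures, optimised at B3LYP-D3(BJ)/def2-SVP, are used for both kinds of energy, and the harmonic frequencies come from that level; for both members the reaction energy is taken between the separate, relaxed molecules of the two sides, right-hand side less left-hand side; a difference of 1.0 kcal/mol or less is too close to call; above that, the lower reaction energy is the more negative or less positive one; what is compared throughout is the reaction energy at B3LYP-D3(BJ)/def2-SVP in the gas phase; the conditions behind a free energy are an ideal gas at 1 atm for each molecule, and 298.15 K; where two molecules become one, the free motion of two is traded for vibration in one, and the entropy so lost puts the reaction energy in free energy above the electronic one.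

Taken in electronic energy, the reaction energy is -92.8 kcal/mol in the benzyl member's case and -93.8 kcal/mol in the ethoxy member's; with a difference of 1.0 kcal/mol no lower member is named.

In free energy, -73.6 kcal/mol is computed as the reaction energy of the benzyl member, -75.0 kcal/mol as that of the ethoxy member; the difference comes to 1.4 kcal/mol, and the lower value belongs to the ethoxy member.

Run the ethoxy member's reaction forwards and the benzyl member's backwards, on paper: the energy of that exchange is the ethoxy member's reaction energy less the benzyl member's.

From electronic energy to free energy, +19.2 kcal/mol is the shift of the benzyl member's reaction energy and +18.8 kcal/mol that of the ethoxy member's; the difference reads -1.0 kcal/mol in electronic energy and -1.4 kcal/mol in free energy and so changes by 0.4 kcal/mol.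

From 305 reactions of this class 330 pairs were formed and counted: the median shift of a reaction energy is 19.2 kcal/mol in size, the median change of a difference 0.4 kcal/mol; eight in ten differences change by 0.8 kcal/mol or less; a lower member can be named in electronic energy in 193 pairs: in free energy the same member is lower in 169, the other in none, and the call is too close in 24; the pairs counted for the class include this pair.

If a further pair from the class is to be judged, the difference in electronic energy serves as the estimate in free energy, to within 0.8 kcal/mol eight times out of ten; of the 193 ranked pairs the ranking survives in 169; one reaction energy alone shifts by 19.2 kcal/mol in the median, at least double the 0.4 kcal/mol of a difference; the accuracy of the harmonic treatment is not what these counts test.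

For this pair the rule is off by 0.4 kcal/mol, a miss within the 0.8 kcal/mol that covers eight pairs in ten; and a ranking is possible in free energy (the ethoxy member lower) but not in electronic energy.

How often such an estimate holds was counted on some computed cases of the class; for further cases it may hold less often.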